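Look at the two molecules before anything else. The diene is `F/[CH:7]=[CH:2]/[CH:6]=[CH2:8]`: a chain of four carbons, with a fluorine on C7 at one end and a plain methylene, C8, at the other. Its partner is `C[C:4]1=[CH:9]CCC1=O`, a five-membered ring that holds a ketone. C4 carries a methyl group and sits next to the carbonyl carbon; C9 bears a hydrogen and is joined to a ring methylene.

What has to happen to reach `C[C@@:4]12C(=O)CC[C@@H:9]1[CH2:8][CH:6]=[CH:2][C@H:7]2F`? You can read it off the drawing. C8-C9 forms and C7-C4 forms, so a new carbocycle is fused onto the old one. C8-C6 drops to a single bond, C2-C7 drops to a single bond, and C9-C4 drops to a single bond. C6-C2 rises to a double bond. Note which ends meet: the fluorinated carbon C7 bonds to the methyl-bearing C4, which ends up with four carbon neighbours. At the saddle point the reacting atoms form a ring of six atoms, and the approach is exo.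

Where were the structures found? The saddle point and the minima on both sides were optimised at B3LYP-D3(BJ)/def2-SVP in the gas phase. All other levels are single points on those structures. A word on the convention: unless something else is named, an energy here is an electronic energy at B3LYP-D3(BJ)/def2-SVP in the gas phase, and a barrier is counted from the separated molecules.

How high is the climb, and how does the energy of the product side stand? For the geometry's own level the calculation finds a barrier in electronic energy above the separated molecules at B3LYP-D3(BJ)/def2-SVP in the gas phase that comes to 15.6 kcal/mol. Beside it stands a reaction energy of -36.5 kcal/mol in electronic energy between the separate, relaxed molecules of the two sides at B3LYP-D3(BJ)/def2-SVP in the gas phase.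

Now you ask the real question of this hour: what do the other levels say of the same saddle point? Take the closest relative by name, where the basis set is exchanged. You get a barrier in electronic energy above the separated molecules at B3LYP-D3(BJ)/6-31G(d)//B3LYP-D3(BJ)/def2-SVP in the gas phase that comes to 15.4 kcal/mol. As for the shift, set against B3LYP-D3(BJ)/def2-SVP, B3LYP-D3(BJ)/6-31G(d)//B3LYP-D3(BJ)/def2-SVP moves the barrier, counted from the separated molecules, by 0.2 kcal/mol, which counts as about the same, both in electronic energy in the gas phase.

And with the dispersion term left off? The answer is a barrier in electronic energy above the separated molecules at B3LYP/6-31G(d)//B3LYP-D3(BJ)/def2-SVP in the gas phase that comes to 26.9 kcal/mol. Here set against B3LYP-D3(BJ)/def2-SVP, B3LYP/6-31G(d)//B3LYP-D3(BJ)/def2-SVP raises the barrier, counted from the separated molecules, by 11.3 kcal/mol, both in electronic energy in the gas phase. The product side comes with a reaction energy of -25.5 kcal/mol in electronic energy between the separate, relaxed molecules of the two sides at B3LYP/6-31G(d)//B3LYP-D3(BJ)/def2-SVP in the gas phase.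

Next comes a pair of levels that share a functional. With the first of them, set against B3LYP-D3(BJ)/def2-SVP, M06-2X/6-31G(d)//B3LYP-D3(BJ)/def2-SVP raises the barrier, counted from the separated molecules, by 2.1 kcal/mol, both in electronic energy in the gas phase. The second yields a barrier in electronic energy above the separated molecules at M06-2X/6-311+G(d,p)//B3LYP-D3(BJ)/def2-SVP in the gas phase that comes to 19.4 kcal/mol. For that one, set against B3LYP-D3(BJ)/def2-SVP, M06-2X/6-311+G(d,p)//B3LYP-D3(BJ)/def2-SVP raises the barrier, counted from the separated molecules, by 3.8 kcal/mol, both in electronic energy in the gas phase.

One level is left on your list. There, set against B3LYP-D3(BJ)/def2-SVP, PBE0-D3(BJ)/def2-TZVP//B3LYP-D3(BJ)/def2-SVP raises the barrier, counted from the separated molecules, by 2.0 kcal/mol, both in electronic energy in the gas phase.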